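`C/[N:9]=[N+:7](\C)[N-:2]C(=O)C(F)(F)F.CO/[CH:4]=[CH:6]/C`

The bonds in question are N9-C6 and N2-C4, and the drawn reaction to read them from is `C/[N:9]=[N+:7](\C)[N-:2]C(=O)C(F)(F)F.CO/[CH:4]=[CH:6]/C>>CO[C@H:4]1[N:2](C(=O)C(F)(F)F)[N:7](C)[N:9](C)[C@@H:6]1C`. The step drawn here, read from left to right, is a 1,3-dipolar cycloaddition of an azimine to an alkene. On the left stands `C/[N:9]=[N+:7](\C)[N-:2]C(=O)C(F)(F)F`, an open chain of three nitrogens, N9, N7 and N2. N9 and N7 are joined by a double bond, N7 and N2 by a single bond. N7 carries the formal positive charge and N2 the formal negative charge. A methyl group sits on N9, another methyl group on N7, and a trifluoroacetyl group on N2, attached through its carbonyl carbon. The two methyl groups are drawn cis across N9-N7. The partner, `C/[CH:6]=[CH:4]/OC`, is an alkene with C4 and C6 as its two doubly bonded carbons. C4 carries a methoxy group and one hydrogen, C6 a methyl group and one hydrogen, and the methoxy and methyl groups are drawn trans across C4-C6. On the right stands one neutral molecule, `CO[C@@H:4]1[C@@H:6](C)[N:9](C)[N:7](C)[N:2]1C(=O)C(F)(F)F`, with no formal charge on any atom. Its ring has five members, three nitrogens and two carbons, in the sequence C4, N2, N7, N9, C6. N9-C6 forms between one end of the nitrogen chain and the methyl-bearing carbon, and N2-C4 forms between the other end and the methoxy-bearing carbon. No bond is gone outright on the product side: N9-N7 drops to a single bond, and C6-C4 drops to a single bond. C4 and C6 are stereocentres in the product, each drawn with a defined configuration. A reaction energy is the difference between the separate, relaxed molecules of the two sides; electronic energies in the gas phase are used throughout; both levels are run on one set of geometries, from B3LYP-D3(BJ)/def2-SVP. This step's reaction energy reads -44.8 kcal/mol at M06-2X/def2-TZVP and -47.6 kcal/mol at ωB97M-V/def2-TZVP; the shift is -2.8 kcal/mol. Among the 232 steps counted for this class, the median shift is -2.1 kcal/mol and eight of ten fall between -2.6 kcal/mol and -1.2 kcal/mol; this step is among those counted and lies under that span. With a further step of this class in hand, the class's rule gives that step's reaction energy at ωB97M-V/def2-TZVP as the one at M06-2X/def2-TZVP less 2.1 kcal/mol, give or take 0.9 kcal/mol, that span's farthest reach from its median; the margin tells how well the one level can stand in for the other in this class, not how accurate either is. Worked on this step, -44.8 kcal/mol less 2.1 kcal/mol makes -46.9 kcal/mol; the calculation at ωB97M-V/def2-TZVP has -47.6 kcal/mol, 0.7 kcal/mol away, inside the margin; a step beyond the span's end nearer the median can still lie inside the margin, which is the span's longer side.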